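Four bonds change in `C[C@:3]1(F)[CH:5]=[CH:8][O:2]1>>C/[C:3](F)=[CH:5]\[CH:8]=[O:2]`: O2-C3, O2-C8, C5-C3 and C8-C5. O2-C3 breaks, so the ring opens. O2-C8 rises to a double bond. C5-C3 rises to a double bond, and C8-C5 drops to a single bond. C3 keeps its methyl group and its fluorine, and the open chain ends in the carbonyl group at C8.

The step drawn here, read from left to right, is a four-electron ring opening of a 2H-oxete.

How high is the barrier of this step, and is that height one number or several? Which kind of energy is being quoted, and which level of theory stands behind it? The answers come one at a time, beginning with a convention. Unless something else is named, an energy here is an electronic energy at ωB97M-V/def2-TZVP on geometries from B3LYP-D3(BJ)/def2-SVP in the gas phase, and a barrier is counted from the reactant at its lowest located minimum. On that footing the step has a 23.0 kcal/mol barrier in electronic energy above the reactant at its lowest located minimum at ωB97M-V/def2-TZVP//B3LYP-D3(BJ)/def2-SVP in the gas phase.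

What becomes of that height when the bare electronic energy gives way to the other kinds of energy? The next rung of the ladder carries a 21.8 kcal/mol barrier in electronic energy with zero-point energy above the reactant at its lowest located minimum at ωB97M-V/def2-TZVP//B3LYP-D3(BJ)/def2-SVP in the gas phase. Enthalpy brings a 21.7 kcal/mol barrier in enthalpy above the reactant at its lowest located minimum at ωB97M-V/def2-TZVP//B3LYP-D3(BJ)/def2-SVP in the gas phase. The step then shows a 21.8 kcal/mol barrier in free energy (harmonic, 1 atm) above the reactant at its lowest located minimum at ωB97M-V/def2-TZVP//B3LYP-D3(BJ)/def2-SVP in the gas phase. A separate treatment of the low modes brings a 21.8 kcal/mol barrier in free energy (low modes after Grimme, 1 atm) above the reactant at its lowest located minimum at ωB97M-V/def2-TZVP//B3LYP-D3(BJ)/def2-SVP in the gas phase. The standard state of a free energy is the reference condition, a fixed pressure or a fixed concentration of the dissolved species, to which every species is referred. With the other standard state the step has a 21.8 kcal/mol barrier in free energy (harmonic, 1 M) above the reactant at its lowest located minimum at ωB97M-V/def2-TZVP//B3LYP-D3(BJ)/def2-SVP in the gas phase. Both changes in place, the calculation arrives at a 21.8 kcal/mol barrier in free energy (low modes after Grimme, 1 M) above the reactant at its lowest located minimum at ωB97M-V/def2-TZVP//B3LYP-D3(BJ)/def2-SVP in the gas phase. For the method that built the geometries, going from electronic energy to free energy (low modes after Grimme, 1 M) at B3LYP-D3(BJ)/def2-SVP in the gas phase lowers the barrier, counted from the reactant at its lowest located minimum, by 1.2 kcal/mol.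

What do other levels of theory give on the same structures? Keeping the structures of the saddle point and of the minima on both sides as B3LYP-D3(BJ)/def2-SVP gave them, the barrier in electronic energy above the reactant at its lowest located minimum in the gas phase is 19.7 kcal/mol at B3LYP-D3(BJ)/def2-SVP, 17.9 kcal/mol at B3LYP-D3(BJ)/def2-TZVP, 25.9 kcal/mol at M06-2X/6-311+G(d,p), 23.1 kcal/mol at PBE0-D3(BJ)/def2-SVP and 23.0 kcal/mol at ωB97M-V/def2-TZVP. Three of these can be set one at a time against the level of the geometries. In the first comparison, in electronic energy in the gas phase, the change from B3LYP-D3(BJ)/def2-SVP to B3LYP-D3(BJ)/def2-TZVP//B3LYP-D3(BJ)/def2-SVP lowers the barrier, counted from the reactant at its lowest located minimum, by 1.7 kcal/mol. In the second, in electronic energy in the gas phase, the change from B3LYP-D3(BJ)/def2-SVP to M06-2X/6-311+G(d,p)//B3LYP-D3(BJ)/def2-SVP raises the barrier, counted from the reactant at its lowest located minimum, by 6.2 kcal/mol. In the third, in electronic energy in the gas phase, the change from B3LYP-D3(BJ)/def2-SVP to PBE0-D3(BJ)/def2-SVP//B3LYP-D3(BJ)/def2-SVP raises the barrier, counted from the reactant at its lowest located minimum, by 3.5 kcal/mol.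

Where does the step lead?

The step shows a -28.0 kcal/mol reaction energy in electronic energy between the minima at the two ends of the path at B3LYP-D3(BJ)/def2-SVP in the gas phase. The reaction has a -21.9 kcal/mol reaction energy in electronic energy between the minima at the two ends of the path at ωB97M-V/def2-TZVP//B3LYP-D3(BJ)/def2-SVP in the gas phase.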